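The formyl member: `C[C:1]1(C)[C:2](=O)[O:9][C@@H:8]1C=O>>C[C:1](C)=[CH:8]C=O.O=[C:2]=[O:9]`. The 3-furyl member: `C[C:1]1(C)[C:2](=O)[O:9][C@@H:8]1c1ccoc1>>C[C:1](C)=[CH:8]c1ccoc1.O=[C:2]=[O:9]`.

Each of the two reactions drawn here, read from left to right, is a loss of carbon dioxide from a beta-lactone ([2+2] cycloreversion to an alkene).

What stays the same in both: the four-membered ring of C1, C2, O9 and C8. C1 carries two methyl groups and is bonded to C2 and C8. C2 is the lactone carbonyl carbon, with its own exocyclic oxygen, and it is bonded to the ring oxygen O9. O9 is bonded to C8, which carries one hydrogen. Each reaction breaks two ring bonds, C1-C2 and C8-O9, and forms no bond between atoms that start out unbonded. C1-C8 rises to a double bond. O9-C2 rises to a double bond. The ring opens into two molecules: carbon dioxide, made of C2, O9 and the exocyclic oxygen, and an alkene with its double bond between C1 and C8. One group differs, the one on C8. In the formyl member it is a formyl group, bonded to C8 through its carbon, and the alkene product is an unsaturated aldehyde. In the 3-furyl member it is a five-membered furan ring, bonded to C8 through a ring carbon, and the alkene product carries that ring. Either way, the group stands directly on a reacting atom, the one that loses its bond to O9.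

Which barrier is the lower is said only for gaps over 1.0 kcal/mol; the barriers are told at B3LYP-D3(BJ)/def2-SVP, in the gas phase, all of them; one set of geometries, from B3LYP-D3(BJ)/def2-SVP, serves both kinds of energy, and the harmonic frequencies come from there too; both members' barriers are counted from the reactant at its lowest located minimum; to get the zero-point-corrected energy, the harmonic vibrations' zero-point energy is added to the electronic energy.

In electronic energy the barrier is 40.5 kcal/mol for the formyl member and 32.6 kcal/mol for the 3-furyl member; the gap is 7.9 kcal/mol, and the lower barrier is the 3-furyl member's.

In the zero-point-corrected energy one finds a barrier of 38.3 kcal/mol for the formyl member and of 30.5 kcal/mol for the 3-furyl member; between the two lies a gap of 7.8 kcal/mol, the 3-furyl member being the lower.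

Between electronic energy and the zero-point-corrected energy the two barriers move by -2.2 kcal/mol (the formyl member) and -2.1 kcal/mol (the 3-furyl member); the 3-furyl member's barrier less the formyl member's makes a gap of -7.9 kcal/mol before the change and of -7.8 kcal/mol after, a move of 0.1 kcal/mol.

Over 196 counted pairs, made of 106 reactions of this class, the same change of the kind of energy moves a barrier by 2.5 kcal/mol in the median and a pair's gap by 0.2 kcal/mol, sizes without sign; eight of ten gaps move by 0.3 kcal/mol or less; of the 151 pairs whose gap is called in electronic energy, the order is kept in the zero-point-corrected energy by 145, turned round by none and too close to call for 6; the count holds this pair too.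

For a further pair of this class, what the gap is in electronic energy serves as the estimate in the zero-point-corrected energy, and 0.3 kcal/mol is what eight of ten keep within; a single barrier is another matter: its median move, 2.5 kcal/mol, is at least twice the gap's, 0.2 kcal/mol; these numbers are on the change of the kind of energy alone, not on how true the harmonic treatment is.

With 0.1 kcal/mol, the move of this pair's gap lies within the 0.3 kcal/mol that eight of ten keep; and the order stands: the lower barrier is the 3-furyl member's in electronic energy and in the zero-point-corrected energy.

How often such an estimate holds was counted on some computed cases of the class; for further cases it may hold less often.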